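`O=C(C(F)(F)F)[C:4]#[N+:5][S-:3].Fc1cccc([CH:2]=[O:1])c1`

Let us stay with the drawing for a while. On the left we have two partners. In one of them, C4 is triply bonded to N5, and N5 carries S3 at the end of the chain; the drawing puts a formal plus charge on N5 and a formal minus charge on S3. The other neighbour of C4 is a ketone carbonyl carbon, and that carbon bears a trifluoromethyl group. The other partner is an aromatic aldehyde. Its carbon C2 is double bonded to O1 and carries a hydrogen and a benzene ring; the ring has a fluorine meta to C2.

Written out, the step is `O=C(C(F)(F)F)[C:4]#[N+:5][S-:3].Fc1cccc([CH:2]=[O:1])c1>>O=C(C(F)(F)F)[C:4]1=[N:5][S:3][C@@H:2](c2cccc(F)c2)[O:1]1`.

As drawn, from left to right, this step is a 1,3-dipolar cycloaddition of a nitrile sulfide to a carbonyl group.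

The bonds that form are C4-O1 and S3-C2. C4-N5 is drawn triple on the left and double on the right, and O1-C2 is drawn double on the left and single on the right. The new ring of the product has five members. Going round it we meet C4, N5, S3, C2 and O1. N5 and S3 carry no formal charge on the right, and C2 now holds four different groups: hydrogen, the fluorinated ring, O1 and S3.

Energies come next, and with them a convention: here the level is B3LYP-D3(BJ)/def2-SVP in the gas phase, energies are told in electronic energy and a barrier is measured from the complex of the two partners, save where something else is named. Bond orders need a word too: the charges are IAO charges and the bond orders are of Wiberg's kind, in the IAO basis.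

Where on the path does the transition state lie? 43% of the stretch of the path in which the bonds change lies before the transition state. How high is it? The climb comes out as a barrier that comes to 10.6 kcal/mol in electronic energy above the complex of the two partners at B3LYP-D3(BJ)/def2-SVP in the gas phase. Beside it stands a barrier that comes to 12.1 kcal/mol in electronic energy above the complex of the two partners at ωB97M-V/def2-TZVP//B3LYP-D3(BJ)/def2-SVP in the gas phase.

What do C4-O1 and S3-C2 look like at that place? 43% into the stretch of the path in which the bonds change, the electronic energy at B3LYP-D3(BJ)/def2-SVP in the gas phase stands at 10.6 kcal/mol above the complex of the two partners; C4-O1 is 1.89 Å long (bond order 0.36), S3-C2 is 2.70 Å long (0.28). How far have the two forming bonds changed at the transition state? The two forming bonds have made 32% of their change in bond order at the transition state, on average: by that measure (under 40% early, over 60% late) it is early; where it lies on the way, in per cent of the stretch, is another measure. Along the path the bonds change in one stage.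

Next we turn again to C4-O1 and S3-C2, the two bonds that close the ring: 73% into the stretch of the path in which the bonds change, the electronic energy at B3LYP-D3(BJ)/def2-SVP in the gas phase stands at 3.0 kcal/mol below the complex of the two partners; C4-O1 is 1.45 Å long (bond order 0.90), S3-C2 is 2.45 Å long (0.61). At 73% of that stretch the path is not yet at its end: the energy there lies 17.1 kcal/mol above the minimum at the product end of the path. The step has a -20.1 kcal/mol reaction energy in electronic energy between the minima at the two ends of the path at B3LYP-D3(BJ)/def2-SVP in the gas phase. For steps of this kind the more reliable ωB97M-V/def2-TZVP puts the reaction energy about 13 kcal/mol lower than B3LYP-D3(BJ)/def2-SVP does, which would make it about -33 kcal/mol for this step.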